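Let us begin with what the forecaster could see, and what it could not. It saw the structures, the bonds that change and what was asked, and it saw no number from the calculation. You start with the same drawing:

`CC(O[C@@:5](Oc1ccccc1)([NH2+:3][C@H]1[C@@H](CCN(c2c(cc3c(n(C4CC4)cc(C(O)=O)c3=O)c2F)F)C1)CC)[O-:10])(C)C.[O:8]=[c:4]1cccc[nH:7]1>>C(C)[C@H]1[C@@H](CN(c2c(F)cc3c(c2F)n(cc(C(=O)O)c3=O)C2CC2)CC1)[NH:3][C@@:5](Oc1ccccc1)([OH:10])OC(C)(C)C.c1ccc[c:4]([n:7]1)[OH:8]`

Read it before anything else. In the substrate, N3 carries a formal positive charge and O10 a formal negative one, and both atoms are attached to C5. In the pyridone, H7 sits on N7, and O8 is the carbonyl oxygen on C4. Two bonds form, O10-H7 and H3-O8, and two break, N3-H3 and N7-H7.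

The drawing shows a proton relay via 2-pyridone which converts a zwitterionic tetrahedral adduct into the neutral one.

So what would you reason from this drawing alone? The forecaster reasoned that the pyridone would hand H7 from N7 to O10 while O8 would take H3 from N3. It argued that separated charges in the gas phase should be badly destabilised, and that neutralising them should release a great deal of energy. The forecaster assumed that the partners would lie tightly bound. It inferred its barrier from that arrangement: little heavy-atom motion should be needed.

And the hydrogen H7? The forecaster judged O10 to be the strongest base present. It thought the ring N7-H7 bond fairly acidic, and so it expected the H7 transfer to lead. It pictured H7 close to the centre of the line between N7 and O10. A strong release of energy should keep H7 slightly nearer N7. The short distance between those two atoms should stretch N7-H7 well beyond its normal length. The forecaster expected a definite length for each of the two bonds at H7.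

Now for the numbers. A neural network potential named OrbMol v2 produced the coordinates and energies. The zero is the minimum at the start of the path, with gas-phase electronic energy; at the start of the path the molecules lie together as one complex.

How large is the barrier? The computation returns a 6.0 kcal/mol barrier. The blind guess of 3.0 kcal/mol for the barrier turned out 3.0 kcal/mol too low. The start is one located arrangement of the partners, in one conformer, which need not be the lowest.

What about the other hydrogen, H3? The optimised structures have it bound to N3, with N3-H3 of length 1.05 Å at the path's reactant end. Next comes N3-H3 at 1.21 Å at the saddle, beside H3-O8 of length 1.30 Å at the saddle. On the far side stands H3-O8 at 1.00 Å at the end of the path.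

How far have the bonds changed? GFN2-xTB gave the bond orders, of Wiberg's kind. Around H3 you find a bond order of 0.53 for N3-H3 in the transition structure, together with a bond order of 0.35 for H3-O8. Around H7 the values are a bond order of 0.41 for N7-H7 and a bond order of 0.45 for O10-H7. The two carbon-oxygen bonds on the list show a bond order of 1.14 for C5-O10 and a bond order of 1.33 for O8-C4.

That leaves the two lengths at H7, so take N7-H7 now. You read N7-H7 at 1.05 Å at the start of the path, and then N7-H7 at 1.29 Å at the transition state. The guess of 1.22 Å for N7-H7 proved 0.07 Å too short.

Last comes the bond that H7 makes with O10. The hydrogen finishes on that oxygen, with O10-H7 measuring 1.00 Å at the path's end. Set beside it is O10-H7 at 1.19 Å in the transition state. The guess of 1.28 Å for O10-H7 was 0.09 Å too long. The potential imitates ωB97M-V in def2-TZVPD. To match DFT on like steps, the energy of the saddle point was lowered by three tenths of a kcal/mol. The electronic energies include no zero-point energy, and a hydrogen moves in this step.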